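Which groups sit on or next to the reacting atoms in `O=[N+]([O-])c1ccc([N:1]=[N+:6]=[N-:5])cc1.COC[CH:8]=[CH2:2]>>COC[C@@H:8]1[N:1](c2ccc([N+](=O)[O-])cc2)[N:6]=[N:5][CH2:2]1`?

In the azide `O=[N+]([O-])c1ccc([N:1]=[N+:6]=[N-:5])cc1`, N1 carries a benzene ring, and that ring bears a nitro group at the position para to N1. N6 is the middle atom of the nitrogen chain, drawn with a formal plus charge. N5 is the end of the chain, drawn with a formal minus charge, and it carries no group. In the alkene `COC[CH:8]=[CH2:2]`, C8 carries one hydrogen and a methylene group, and that methylene is bonded to the oxygen of a methoxy group: together they make a methoxymethyl group. C2 is a methylene end with two hydrogens and no other group. Each molecule thus has its substituent at one reacting atom: the benzene ring at N1, the methoxymethyl group at C8. The nitro group and the methoxy oxygen are bonded to no reacting atom.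

Which kind of step joins these two molecules?

The step drawn here, read from left to right, is a 1,3-dipolar cycloaddition of an azide to an alkene.

Which new bonds does the step make? There are two. N1-C8 forms, between the nitrogen that bears the benzene ring and the alkene carbon that bears the methoxymethyl group. N5-C2 forms, between the end nitrogen and the methylene end of the alkene.

What becomes of the bonds already present between the reacting atoms? N1-N6 drops to a single bond. C8-C2 drops to a single bond. None of the reacting atoms is drawn as parting from a neighbour: N1, N6 and N5 stay linked as a chain, and C8 stays bonded to C2. The formal charges drawn on N6 and N5 are absent from the product, while the nitro group keeps its own.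

What does the product look like? In `COC[C@@H:8]1[N:1](c2ccc([N+](=O)[O-])cc2)[N:6]=[N:5][CH2:2]1` a ring of five atoms runs through N1, N6, N5, C2 and C8. Its one double bond joins N6 to N5. The benzene ring stays on N1 and the methoxymethyl group stays on C8, so the two substituents now stand on adjacent ring atoms. C8 has four different neighbours, and the product is drawn with one configuration at that centre. C2 remains a methylene, now bonded to N5.

What shape do the reacting atoms take between these two ends? At the saddle point, N1, N6, N5, C2 and C8 form a ring of five atoms.

At B3LYP-D3(BJ)/def2-SVP in the gas phase: electronic energies, counted from the complex of the two partners; a bond's progress is the share made of its change in Wiberg bond order between the path's two ends.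

18.1 kcal/mol up to the saddle point, -22.7 kcal/mol from end to end of the path.

The saddle point in numbers: N1-C8 2.22 Å (bond order 0.29) and N5-C2 2.07 Å (bond order 0.40).

At the saddle point the two forming bonds have come 35% of their way on the mean; its class, 434 steps computed alike, has a median of 35%, with eight of ten from 26% to 39%: this step lies inside that span.

These steps split at their median reaction energy, -21.0 kcal/mol: the more downhill half has its saddle points at a median of 34%, the other half at 37%: in this class the bonds have come less far at the saddle points of the more downhill steps; this step is of the more downhill half.

Its class beside two others computed alike, in the order of their median reaction energies; each gives that median and the median of how far the bonds have come at the saddle points: a Diels-Alder reaction, 3,848 steps: -34.9 kcal/mol, 35%; this step's class, 434 steps: -21.0 kcal/mol, 35%; a [1,7]-sigmatropic hydrogen shift, 67 steps: -3.7 kcal/mol, 49%.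

Eight of ten or more of the steps of this step's class keep within 9 points of its median; allow for as much on a next step of the class; less far the more downhill that next step is.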